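In `Fc1ccccc1/[CH:3]=[CH:7]\[O:4][CH2:8][C:2]#[CH:1]>>Fc1ccccc1[C@H:3]([CH:1]=[C:2]=[CH2:8])[CH:7]=[O:4]`, C3-C1 forms. O4-C8 breaks. The step drawn here, read from left to right, is a propargyl Claisen-type [3,3]-sigmatropic rearrangement to an allene. The reactant is an ether: O4 joins the vinyl carbon C7 to the methylene carbon C8. C7 carries one hydrogen and is double-bonded to C3, which carries one hydrogen and the ortho-fluorophenyl group. The fluorine stands on the aryl ring, on the carbon next to the one attached to C3, and it is no reacting atom. C8 carries two hydrogens and is attached to C2, the inner carbon of a terminal alkyne; C1, the outer carbon, carries one hydrogen. The atoms C3 and C1 stand at the two ends of the chain C3, C7, O4, C8, C2, C1, and the new bond joins those ends. At the saddle point these reacting atoms form a ring of six atoms. Four further bonds change their order as drawn. C7-O4 rises to a double bond and C8-C2 rises to a double bond. C3-C7 drops to a single bond, and C2-C1 drops from a triple to a double bond. The product holds a formyl group, in which C7 carries one hydrogen and is double-bonded to O4, and an allene running from C1 through C2 to the methylene end C8. C3 now bears one hydrogen, the ortho-fluorophenyl group, the formyl carbon C7 and the allene carbon C1, and it is drawn as a stereocentre. In this class one molecule passes through the saddle point; level, geometries and harmonic frequencies: B3LYP-D3(BJ)/def2-SVP, gas phase; both barriers count from the reactant at its lowest located minimum. Zero-point energy is what a molecule's vibrations keep at absolute zero; a barrier takes in its change from starting point to saddle point. A correction of -2.0 kcal/mol leads from 26.9 kcal/mol in electronic energy to 24.9 kcal/mol with zero-point energy. Over 177 counted reactions of the class: a median of -1.8 kcal/mol, -2.0 kcal/mol to -1.1 kcal/mol for four in five. Among these reactions a correction of -1.8 kcal/mol brought the electronic barrier to the one with zero-point energy, within a margin of 0.7 kcal/mol, in at least four cases in five. What the median correction gives here, 25.1 kcal/mol, misses the computed 24.9 kcal/mol by 0.2 kcal/mol: inside the margin.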